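The forecaster thought at once of which end of one molecule would meet which end of the other. The step as drawn runs `N#Cc1cccc([N:8]=[N+:9]=[N-:1])c1.CS(=O)(=O)[C:7](C)=[CH2:6]>>CS(=O)(=O)[C@@:7]1(C)[N:8](c2cccc(C#N)c2)[N:9]=[N:1][CH2:6]1`. The step drawn here, read from left to right, is a 1,3-dipolar cycloaddition of an azide to an alkene. Partner A is `N#Cc1cccc([N:8]=[N+:9]=[N-:1])c1`, which bears N1, N8 and N9, and partner B is `[CH2:6]=[C:7](C)S(C)(=O)=O`, which bears C6 and C7.

The drawing settles a few things. N8 bears the aryl ring with its cyano group, and N1 is the terminal nitrogen, with N9 between them. C7 bears the methyl and methylsulfonyl groups, and C6 is a methylene end. Two bonds form, N8-C7 and N1-C6, and they close a ring of five atoms.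

The forecaster mistook N1 for the nucleophilic end of the azide, which is in fact the substituted nitrogen N8, and reasoned that C6 would be the electrophilic end of the alkene. It expected the sulfonyl group to lower the empty orbital of the alkene, which should narrow the gap between the partners. The forecaster judged that the methyl group on C7 would add cost at the forming N8-C7 bond. The forecaster inferred a definite figure for the barrier from these points. The forecaster expected N1-C6 to be the shorter forming bond, since C6 would be open to attack and, on its mistaken view of the azide, N1 would be the better nucleophile. The forecaster expected N8-C7 to stay longer because it would lead to a quaternary carbon. Both bonds should still be distant from their product values at the transition state, and the forecaster concluded that this transition state would be central.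

Each of these claims needs a number, and the lengths need a saddle point to belong to. Does a single saddle point connect the two sides? The path runs in one stage. The saddle point on this path has a single imaginary frequency of 416i cm-1.

What, then, separates the atoms that have to bond? Take the carbon that bears the sulfonyl group. The optimised structure has N8-C7 at 2.17 Å at the transition state. The forecast of 2.40 Å for N8-C7 was 0.23 Å too long.

The methylene end comes next. There the saddle point shows N1-C6 at 1.99 Å. The forecast of 2.12 Å for N1-C6 was 0.13 Å too long, which counts as a hit.

What distances do these bonds have to reach? The calculation has N8-C7 at 1.46 Å at the product end of the path and N1-C6 at 1.47 Å. And how does the motion over the saddle point divide between the two? Of the stretching of the two forming bonds in the imaginary mode, N8-C7 makes up 29%.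

An energy needs a stated footing. What follows is electronic energy at ωB97M-V/def2-TZVP on geometries from B3LYP-D3(BJ)/def2-SVP in the gas phase, with each barrier counted from the separated molecules, wherever nothing else is named. Across the whole step the calculation brings a reaction energy that comes to -30.2 kcal/mol in electronic energy between the separate, relaxed molecules of the two sides at ωB97M-V/def2-TZVP//B3LYP-D3(BJ)/def2-SVP in the gas phase.

What does the climb consist of? A sceptic asks what the distortion of each partner costs and what their contact pays back. The 24.2 kcal/mol of electronic energy to distort partner A, the 11.2 kcal/mol of electronic energy to distort partner B and the electronic interaction energy of -26.4 kcal/mol between them add up to the barrier of 9.0 kcal/mol in electronic energy above the separated molecules at B3LYP-D3(BJ)/def2-SVP in the gas phase.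

One more height remains. The calculation arrives at a barrier of 17.4 kcal/mol in electronic energy above the separated molecules at ωB97M-V/def2-TZVP//B3LYP-D3(BJ)/def2-SVP in the gas phase. The blind forecast of 22.0 kcal/mol for the barrier in electronic energy above the separated molecules at ωB97M-V/def2-TZVP//B3LYP-D3(BJ)/def2-SVP in the gas phase was 4.6 kcal/mol too high.

How far have the bonds come at the saddle point? That question needs a scale. By bond order is meant the Wiberg bond order in the IAO basis, by charge the IAO charge, at B3LYP-D3(BJ)/def2-SVP. The new bonds stand at N8-C7 with a bond order of 0.32 at the transition state and N1-C6 with a bond order of 0.45. The framework of the two partners gives N8-N9 with a bond order of 1.39, C7-C6 with a bond order of 1.47 and N9-N1 with a bond order of 2.06. The two forming bonds have made 39% of their change in bond order on average. The balance between the two new bonds comes to a synchronicity of 0.83 at the transition state.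

That leaves the look of the transition state: the blind forecast that the transition state would be central does not hold: this is an early transition state.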